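`N#CC[C:1]#[N+:3][S-:9].COC[C:2](c1ncco1)=[O:7]>>COC[C@:2]1(c2ncco2)[S:9][N:3]=[C:1](CC#N)[O:7]1`

`[CH:1]#[N+:3][S-:9].COC[C:2](c1ncco1)=[O:7]>>COC[C@:2]1(c2ncco2)[S:9][N:3]=[CH:1][O:7]1`

Taken from left to right as drawn, each of the two reactions is a 1,3-dipolar cycloaddition of a nitrile sulfide to a carbonyl group.

Same in both reactions: the ketone on the left-hand side, where C2 carries O7 as its carbonyl oxygen, a methoxymethyl group and an oxazole ring, and the three-atom chain C1, N3, S9 of the nitrile sulfide. In that chain C1 is triple-bonded to N3, N3 has the formal positive charge and S9 the formal negative charge.

Left-hand sides: the cyanomethyl member has this ketone plus the nitrile sulfide with a cyanomethyl group on C1; the hydrogen member has this ketone plus the nitrile sulfide with a hydrogen on C1.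

Right-hand sides: each member has one neutral molecule, with a new five-membered ring beside the oxazole. Going round the new ring: C2, S9, N3, C1, O7, then back to C2.

Two bonds form: C1-O7 and S9-C2. Nothing is cut outright. C1-N3 is drawn triple on the left and double on the right. O7-C2 drops to a single bond. Formal charges are gone from the right-hand side.

The one changed group is the substituent on C1, which is cyanomethyl in one member and hydrogen in the other. It stands directly on C1, an atom whose bonds change, on both sides of each reaction. In the cyanomethyl member, the methylene carbon is the atom bonded to C1, and the cyano group stands on that methylene carbon.

Lower means more negative or less positive, and a lower member is named only where the two differ by more than 1.0 kcal/mol; right-hand side less left-hand side, taken between the separate, relaxed molecules of the two sides: that is either member's reaction energy; the same structures, optimised at B3LYP-D3(BJ)/def2-SVP, are used for both kinds of energy, and the harmonic frequencies come from that level; neither the level nor the medium changes: each number is a reaction energy at B3LYP-D3(BJ)/def2-SVP in the gas phase; zero-point correction means adding, for each molecule, the energy that its harmonic vibrations keep at absolute zero.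

The cyanomethyl member has a reaction energy of -37.9 kcal/mol in electronic energy, the hydrogen member one of -33.0 kcal/mol, so that the cyanomethyl member lies 4.9 kcal/mol lower.

The cyanomethyl member's reaction energy in the zero-point-corrected energy amounts to -34.8 kcal/mol, the hydrogen member's to -29.0 kcal/mol: a difference of 5.8 kcal/mol, and the cyanomethyl member lies lower.

The hydrogen member's reaction energy less the cyanomethyl member's equals the energy of an exchange on paper, in which the hydrogen member's reaction runs forwards and the cyanomethyl member's backwards.

The shifts from electronic energy to the zero-point-corrected energy are +3.1 kcal/mol (the cyanomethyl member) and +4.0 kcal/mol (the hydrogen member); the difference was +4.9 kcal/mol and becomes +5.8 kcal/mol: a change of 0.9 kcal/mol.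

In this class, where 38 pairs of 36 reactions are counted, this change of the kind of energy shifts a reaction energy by 3.6 kcal/mol and the difference within a pair by 0.9 kcal/mol, median sizes; in eight pairs out of ten the difference changes by at most 1.1 kcal/mol; 31 pairs can be ranked in electronic energy, and in the zero-point-corrected energy the ranking is unchanged in 23, reversed in none and lost, as too close, in 8; this pair was itself counted for the class.

On a further pair from this class, no correction is applied: the difference in electronic energy is taken over in the zero-point-corrected energy, and eight times out of ten that misses by 1.1 kcal/mol or less; of the 31 ranked pairs the ranking survives in 23; for a single reaction energy the median shift is 3.6 kcal/mol: at least twice a difference's 0.9 kcal/mol; the 1.1 kcal/mol reflects how the differences scatter, not how accurate the harmonic treatment is.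

Held against that rule, this pair's difference changes by 0.9 kcal/mol, within the rule's 1.1 kcal/mol; and the cyanomethyl member keeps the lower reaction energy from electronic energy to the zero-point-corrected energy.

How often such an estimate holds was counted on some computed cases of the class; for further cases it may hold less often.

B3LYP-D3(BJ)/def2-SVP puts the electronic reaction energies too high: on the same geometries ωB97M-V/def2-TZVP gives -45.9 kcal/mol for the cyanomethyl member and -40.3 kcal/mol for the hydrogen member.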